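When `[S-:8][N+:5]#[C:1]c1ccccc1Cl` meets `[CH:3]#[C:4]C(C)(C)C`, which carbon of the triple bond ends up on sulfur?

I begin with what is drawn. The chlorinated molecule holds a chain of three atoms. C1 carries the chlorophenyl ring and a triple bond to N5. N5 carries the formal plus charge, and S8 at the end of the chain carries the formal minus charge. In the other molecule, C3 bears a hydrogen, C4 bears the tert-butyl group, and a triple bond joins them. Both ends of the chain, C1 and S8, have to reach that triple bond. Each end needs a carbon partner, and there are two ways to assign them.

In one way, C1-C4 forms and S8-C3 forms. The tert-butyl carbon then sits beside the carbon with the chlorophenyl ring. That is the substituted carbon at carbon path: `Clc1ccccc1[C:1]#[N+:5][S-:8].CC(C)(C)[C:4]#[CH:3]>>CC(C)(C)[c:4]1[c:1](-c2ccccc2Cl)[n:5][s:8][cH:3]1`. In the other way, C1-C3 forms and S8-C4 forms. The tert-butyl carbon then sits on sulfur. That is the substituted carbon at sulfur path: `Clc1ccccc1[C:1]#[N+:5][S-:8].CC(C)(C)[C:4]#[CH:3]>>CC(C)(C)[c:4]1[s:8][n:5][c:1](-c2ccccc2Cl)[cH:3]1`. Two bonds form on each path. Either product is a five-membered ring of sulfur, nitrogen and three carbons.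

Three things are open. How far has each new bond come at each transition state? How high is each barrier? Which path does the calculation favour?

I will follow each new bond by its length and by its change in bond order, and the bond orders are of Wiberg's kind, in the IAO basis, at B3LYP-D3(BJ)/def2-SVP. I start with the substituted carbon at carbon path. Its saddle point shows C1-C4 at 2.45 Å and S8-C3 at 2.58 Å at the transition state of the substituted carbon at carbon path. Now the progress of those two bonds: C1-C4 stands at 18% of its change in bond order, and S8-C3 stands at 22% of its change in bond order.

I take the same reading on the substituted carbon at sulfur path. Its saddle point shows C1-C3 at 2.24 Å and S8-C4 at 2.90 Å at the transition state of the substituted carbon at sulfur path. Here C1-C3 stands at 21% of its change in bond order, and S8-C4 stands at 16% of its change in bond order.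

Both saddle points are in hand, and I move on to energies. Unless something else is named, an energy here is an electronic energy at ωB97M-V/def2-TZVP on geometries from B3LYP-D3(BJ)/def2-SVP in the gas phase, and a barrier is counted from the separated molecules. Both paths start from the same two molecules. Side by side, from the substituted carbon at sulfur path to the substituted carbon at carbon path the barrier in electronic energy above the separated molecules at ωB97M-V/def2-TZVP//B3LYP-D3(BJ)/def2-SVP in the gas phase goes up by 3.5 kcal/mol, from 11.5 kcal/mol to 15.0 kcal/mol. For the fork I drew, the substituted carbon at sulfur path is favoured over the substituted carbon at carbon path, of the paths computed.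

What sets the two transition states apart? I take one question at a time. Which new bond has come further on the substituted carbon at carbon path? At the transition state of the substituted carbon at carbon path, S8-C3 and C1-C4 are about equally far along. Where do the saddle points stand between reactants and products? The transition state is early in both paths. What of the two products themselves? The reaction energy in electronic energy between the separate, relaxed molecules of the two sides at ωB97M-V/def2-TZVP//B3LYP-D3(BJ)/def2-SVP in the gas phase on the substituted carbon at carbon path, -83.0 kcal/mol, is higher than that on the substituted carbon at sulfur path, -85.9 kcal/mol.

I close with the barriers from the geometry calculation itself. The barrier in electronic energy above the separated molecules at B3LYP-D3(BJ)/def2-SVP in the gas phase on the substituted carbon at carbon path, 11.4 kcal/mol, is higher than that on the substituted carbon at sulfur path, 6.9 kcal/mol.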